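`COC(=O)c1ccc([C:5]2=[CH:2][C:7](=O)[C@H:4]2C)cc1>>COC(=O)c1ccc(/[C:5]([CH:2]=[C:7]=O)=[CH:4]/C)cc1` is the 4-(methoxycarbonyl)phenyl member, and `C[C@@H:4]1[C:7](=O)[CH:2]=[C:5]1c1c(F)c(F)c(F)c(F)c1F>>C/[CH:4]=[C:5](/c1c(F)c(F)c(F)c(F)c1F)[CH:2]=[C:7]=O` is the pentafluorophenyl member. As drawn, from left to right, either reaction is an electrocyclic ring opening of a cyclobutenone to a vinylketene.

Both reactions share one core. Each reactant is a cyclobutenone, a four-membered carbocycle with one ketone carbonyl, one ring double bond and one stereocentre, and the stereocentre carries a methyl group. In atom labels, the ring runs from C5 to C2, C7 and C4 and closes back to C5. The ring double bond joins C5 and C2, C7 is the carbonyl carbon, and C4 carries the methyl group and one hydrogen.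

In both the 4-(methoxycarbonyl)phenyl member and the pentafluorophenyl member, one ring bond breaks, C7-C4, and the ring opens. No bond forms between atoms that were unconnected in the reactant. C5-C4 rises to a double bond, C7-C2 rises to a double bond, and C2-C5 drops to a single bond.

The one group that is changed is the aryl ring on C5. In the 4-(methoxycarbonyl)phenyl member, this ring bears a methyl ester para to C5. In the pentafluorophenyl member, it bears fluorine on all five free ring positions. C5 is not an end of the bond that breaks: it is bonded directly to C4, which is one end of that bond, and both of its ring bonds change order.

Each product is an open-chain vinylketene, with the ketene unit spanning C2, C7 and the oxygen, and with C4 and its methyl group now forming the vinyl end.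

The two barriers have the same kind of zero: the reactant at its lowest located minimum; electronic energy and the level B3LYP-D3(BJ)/def2-SVP apply to every barrier here; no structure is optimised anew in the solvent model: the geometries are the gas-phase ones; a gap is called only where it is larger than 1.0 kcal/mol. For the 4-(methoxycarbonyl)phenyl member the barrier in the gas phase is 28.5 kcal/mol, for the pentafluorophenyl member it is 30.7 kcal/mol: the two lie 2.2 kcal/mol apart, and the 4-(methoxycarbonyl)phenyl member has the lower barrier. The 4-(methoxycarbonyl)phenyl member comes to a barrier of 30.6 kcal/mol in a conductor-like polarizable continuum model of acetonitrile, the pentafluorophenyl member to one of 32.5 kcal/mol, a gap of 1.9 kcal/mol with the 4-(methoxycarbonyl)phenyl member as the lower. With the change of medium the 4-(methoxycarbonyl)phenyl member's barrier moves by +2.1 kcal/mol and the pentafluorophenyl member's by +1.8 kcal/mol; the pentafluorophenyl member's barrier less the 4-(methoxycarbonyl)phenyl member's makes a gap of +2.2 kcal/mol before the change and of +1.9 kcal/mol after, a move of 0.3 kcal/mol. With 350 pairs of 307 reactions of this class counted, the same change of medium moves a barrier by 1.4 kcal/mol in the median and a pair's gap by 0.4 kcal/mol, sizes without sign; eight of ten gaps move by 0.7 kcal/mol or less; 237 of the pairs have a gap that is called in the gas phase: in the conductor-like model of acetonitrile the order is kept in 213 of these, turned round in none and too close to call in 24; this pair is among those counted. As for a further pair of this class, carry the gap over from the gas phase to the conductor-like model of acetonitrile unchanged and allow 0.7 kcal/mol, which covers eight cases of ten; against a gap's 0.4 kcal/mol, a barrier's own median move is 1.4 kcal/mol: twice as much or more; these numbers are on the change of medium alone, not on how true the continuum model is. For this pair the gap's move is 0.3 kcal/mol: within the 0.7 kcal/mol that covers eight cases of ten; the order of the two holds, with the 4-(methoxycarbonyl)phenyl member the lower in the gas phase as in the conductor-like model of acetonitrile.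

How often such an estimate holds was counted on some computed cases of the class; for further cases it may hold less often.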